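Start with what hangs on the reacting atoms in `O=c1o[cH:4][cH:9][cH:1][cH:7]1.CN(C)/[CH:2]=[CH:5]/C#N>>CN(C)[C@H:2]1[C@H:7]2C(=O)O[C@H:4]([CH:9]=[CH:1]2)[C@@H:5]1C#N`. The ring of `O=c1[cH:7][cH:1][cH:9][cH:4]o1` has six atoms, among them one oxygen and one carbonyl carbon. C4 is bonded directly to the ring oxygen, and C7 is bonded directly to the carbonyl carbon. In `CN(C)/[CH:2]=[CH:5]/C#N` the dimethylamino group sits on C2 and the cyano group sits on C5. The step drawn here, read from left to right, is a Diels-Alder reaction of a 2-pyrone with an alkene. As drawn, C7-C2 forms and C4-C5 forms, so the amino carbon ends up next to the carbonyl side and the cyano carbon next to the oxygen side. C1-C9 rises to a double bond, while C2-C5, C7-C1 and C9-C4 each drop to a single bond. The ring oxygen and the carbonyl carbon stay behind as a bridge between C4 and C7.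

The forecaster reasoned that the amino and cyano groups would polarise the alkene strongly. That pull should help the two partners meet, and the forecaster thought that the pyrone would still charge a price for giving up its delocalisation and taking on a bridged shape. Trading double bonds for new single bonds should release energy. The forecaster judged that the lost delocalisation and the lost conjugation of the amino group would take back a good part of that. The step should still end clearly downhill.

How high is the climb, then? To put a number on it, unless something else is named, an energy here is an electronic energy at ωB97M-V/def2-TZVP on geometries from B3LYP-D3(BJ)/def2-SVP in the gas phase and a barrier is counted from the separated molecules. The calculation gives a 17.9 kcal/mol barrier in electronic energy above the separated molecules at ωB97M-V/def2-TZVP//B3LYP-D3(BJ)/def2-SVP in the gas phase. On the height of that climb, the blind forecast of 22.0 kcal/mol for the barrier in electronic energy above the separated molecules at ωB97M-V/def2-TZVP//B3LYP-D3(BJ)/def2-SVP in the gas phase turned out 4.1 kcal/mol too high.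

The saddle point stays the same through everything that comes next, and only the bookkeeping changes. Zero-point energy is the vibrational energy that a molecule keeps even at absolute zero. Counting it brings a 19.3 kcal/mol barrier in electronic energy with zero-point energy above the separated molecules at ωB97M-V/def2-TZVP//B3LYP-D3(BJ)/def2-SVP in the gas phase. Enthalpy comes next, with an 18.7 kcal/mol barrier in enthalpy above the separated molecules at ωB97M-V/def2-TZVP//B3LYP-D3(BJ)/def2-SVP in the gas phase. The move to free energy brings a 33.1 kcal/mol barrier in free energy (harmonic, 1 atm) above the separated molecules at ωB97M-V/def2-TZVP//B3LYP-D3(BJ)/def2-SVP in the gas phase. Treating the low modes differently brings a 33.6 kcal/mol barrier in free energy (low modes after Grimme, 1 atm) above the separated molecules at ωB97M-V/def2-TZVP//B3LYP-D3(BJ)/def2-SVP in the gas phase. A change of standard state brings a 31.2 kcal/mol barrier in free energy (harmonic, 1 M) above the separated molecules at ωB97M-V/def2-TZVP//B3LYP-D3(BJ)/def2-SVP in the gas phase. With both changes in place, the figure is a 31.7 kcal/mol barrier in free energy (low modes after Grimme, 1 M) above the separated molecules at ωB97M-V/def2-TZVP//B3LYP-D3(BJ)/def2-SVP in the gas phase.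

So far the count has started from the two molecules apart. The partners also form a complex at the reactant end of the path, and that minimum is a starting point of its own. From there the calculation shows a 28.5 kcal/mol barrier in electronic energy above the complex of the two partners at ωB97M-V/def2-TZVP//B3LYP-D3(BJ)/def2-SVP in the gas phase. The same complex, taken in free energy, gives a 30.5 kcal/mol barrier in free energy (low modes after Grimme, 1 M) above the complex of the two partners at ωB97M-V/def2-TZVP//B3LYP-D3(BJ)/def2-SVP in the gas phase.

Now for where the step leads. The step has a reaction energy that comes to -17.0 kcal/mol in electronic energy between the separate, relaxed molecules of the two sides at ωB97M-V/def2-TZVP//B3LYP-D3(BJ)/def2-SVP in the gas phase. The blind forecast of -17.0 kcal/mol for the reaction energy in electronic energy between the separate, relaxed molecules of the two sides at ωB97M-V/def2-TZVP//B3LYP-D3(BJ)/def2-SVP in the gas phase turned out exactly right, which counts as a hit. The path has a reaction energy that comes to -6.5 kcal/mol in electronic energy between the minima at the two ends of the path at ωB97M-V/def2-TZVP//B3LYP-D3(BJ)/def2-SVP in the gas phase. The same path shows a reaction energy that comes to 3.4 kcal/mol in electronic energy between the minima at the two ends of the path at B3LYP-D3(BJ)/def2-SVP in the gas phase.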